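`C[C:3](=O)[O:6]/[C:1](C)=[N:8]/c1ccncc1>>C[C:3](=O)[N:8](c1ccncc1)[C:1](C)=[O:6]`

`COC/[N:8]=[C:1](\C)[O:6][C:3](C)=O>>COC[N:8]([C:1](C)=[O:6])[C:3](C)=O`

The two reactions shown share their class: either one, taken from left to right as drawn, is a Mumm rearrangement.

One thing differs between the two structures: the group on N8. In the 4-pyridyl member it is a pyridine ring, joined through the carbon opposite its ring nitrogen, and in the methoxymethyl member it is a methoxymethyl chain.

In each member the left-hand side is one molecule in which O6 links two carbons: C3, the carbonyl carbon of an acetyl group, and C1, which carries a methyl group and is double-bonded to N8. The right-hand side is also one molecule, an isomer of the left-hand side, in which N8 carries the changed group and two acetyl groups, one built on C1 and one on C3.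

Both members share the same bond changes. N8-C3 is a new bond on the right-hand side, and O6-C3 is lost. C1-O6 rises to a double bond, and C1-N8 drops to a single bond.

The changed group sits directly on N8 on both sides, on an atom whose bonds change. On the left N8 has two neighbours, the group and C1; on the right it has three, the group, C1 and C3. In the methoxymethyl member a methylene carbon is bonded to N8, with the chain's oxygen next to that carbon.

Only the kind of energy changes; level and medium stay B3LYP-D3(BJ)/def2-SVP and the gas phase; for both members the reaction energy is taken between the reactant and the product, each at its lowest located minimum, right-hand side less left-hand side; reactants and products keep the structures optimised at B3LYP-D3(BJ)/def2-SVP, where their harmonic frequencies are computed as well; lower means further towards the negative; at 1.0 kcal/mol or less apart, two reaction energies are too close to call; free energy is meant at 298.15 K, with each molecule as an ideal gas at 1 atm.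

In electronic energy, -12.4 kcal/mol is computed as the reaction energy of the 4-pyridyl member, -20.4 kcal/mol as that of the methoxymethyl member, so that the methoxymethyl member lies 8.0 kcal/mol lower.

In free energy the 4-pyridyl member shows a reaction energy of -10.9 kcal/mol, the methoxymethyl member one of -18.0 kcal/mol, so that the methoxymethyl member lies 7.1 kcal/mol lower.

On paper, the methoxymethyl member's reaction forwards and the 4-pyridyl member's backwards add up to an exchange, whose energy is the methoxymethyl member's reaction energy less the 4-pyridyl member's.

The step from electronic energy to free energy changes the reaction energy of the 4-pyridyl member by +1.5 kcal/mol and that of the methoxymethyl member by +2.4 kcal/mol; that takes the difference from -8.0 kcal/mol to -7.1 kcal/mol: a change of 0.9 kcal/mol.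

The count for this class covers 136 pairs built from 109 reactions: this change of the kind of energy shifts a reaction energy by 1.6 kcal/mol and the difference within a pair by 0.6 kcal/mol, median sizes; in eight pairs out of ten the difference changes by at most 1.0 kcal/mol; for the 96 pairs that can be ranked in electronic energy, the ranking in free energy is the same in 91, reversed in none and too close to call in 5; this pair was itself counted.

For one more pair from the class, the difference in electronic energy is kept as the estimate in free energy, with 1.0 kcal/mol either way covering eight cases out of ten; of the 96 ranked pairs the ranking survives in 91; one reaction energy alone shifts by 1.6 kcal/mol in the median, at least double the 0.6 kcal/mol of a difference; the 1.0 kcal/mol reflects how the differences scatter, not how accurate the harmonic treatment is.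

In this pair the difference changes by 0.9 kcal/mol, within the rule's 1.0 kcal/mol; the methoxymethyl member stays the lower member, in electronic energy and in free energy.

How often such an estimate holds was counted on some computed cases of the class; for further cases it may hold less often.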